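In the azide `FC(F)(F)c1ccc([N:7]=[N+:4]=[N-:1])cc1`, N7 carries a benzene ring with a trifluoromethyl group para to it, and N1 is the terminal nitrogen. In the alkyne `c1cc([C:5]#[CH:2])co1`, C5 carries a furan ring and C2 carries a hydrogen. The reaction as drawn is `FC(F)(F)c1ccc([N:7]=[N+:4]=[N-:1])cc1.c1cc([C:5]#[CH:2])co1>>FC(F)(F)c1ccc(-[n:7]2[n:4][n:1][cH:2][c:5]2-c2ccoc2)cc1`. The new bonds are N7-C5 and N1-C2. The product holds a five-membered ring of three nitrogens and two carbons, with the aryl and furyl groups on neighbouring ring atoms. The step drawn here, read from left to right, is a 1,3-dipolar cycloaddition of an azide to an alkyne.

From the structures one would expect the trifluoromethyl group to pull electron density from the azide. The furan ring should raise the occupied orbital of the alkyne a little. The forecaster judged both effects mild. It expected a barrier close to that of an unactivated aryl azide with an aryl alkyne. Both pi systems would have to distort toward a bent geometry, and the adjacent rings should nudge the barrier upward. Two pi bonds would be traded for two sigma bonds, and conjugation of the new ring with both aryl groups should add stabilization. The forecaster expected a strongly exothermic step.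

For the numbers, unless something else is named, an energy here is an electronic energy at ωB97M-V/def2-TZVP on geometries from B3LYP-D3(BJ)/def2-SVP in the gas phase and a barrier is counted from the separated molecules. The climb comes out as a barrier of 19.3 kcal/mol at ωB97M-V/def2-TZVP//B3LYP-D3(BJ)/def2-SVP in the gas phase, in electronic energy, above the separated molecules. The blind forecast of 24.5 kcal/mol for the barrier in electronic energy above the separated molecules at ωB97M-V/def2-TZVP//B3LYP-D3(BJ)/def2-SVP in the gas phase came out 5.2 kcal/mol too high.

A second zero is the complex that the two partners form. For the same saddle point the calculation gives a barrier of 26.8 kcal/mol at ωB97M-V/def2-TZVP//B3LYP-D3(BJ)/def2-SVP in the gas phase, in electronic energy, above the complex of the two partners. The geometry's own level offers the same comparison. Counted from the complex of the two partners the barrier in electronic energy at B3LYP-D3(BJ)/def2-SVP in the gas phase is 10.0 kcal/mol higher than counted from the separated molecules. Keep basis-set superposition in mind: with a double-zeta basis, partners that sit close use each other's basis functions, so the complex and the saddle point both come out a few kcal/mol too low relative to the separated molecules.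

The level of theory is the next thing to vary, on unchanged structures. One set of structures, the saddle point and the minima on both sides as optimised at B3LYP-D3(BJ)/def2-SVP, gives a barrier in electronic energy above the separated molecules in the gas phase of 12.8 kcal/mol at B3LYP-D3(BJ)/def2-SVP, 17.6 kcal/mol at M06-2X/6-31G(d), 12.9 kcal/mol at PBE0-D3(BJ)/def2-SVP, 18.2 kcal/mol at ωB97X-D/6-311+G(d,p) and 19.3 kcal/mol at ωB97M-V/def2-TZVP. Step by step, from B3LYP-D3(BJ)/def2-SVP to M06-2X/6-31G(d)//B3LYP-D3(BJ)/def2-SVP the barrier, counted from the separated molecules, rises by 4.8 kcal/mol; both barriers are in electronic energy in the gas phase. From B3LYP-D3(BJ)/def2-SVP to ωB97X-D/6-311+G(d,p)//B3LYP-D3(BJ)/def2-SVP the barrier, counted from the separated molecules, rises by 5.4 kcal/mol; both barriers are in electronic energy in the gas phase. The third comparison is this: from B3LYP-D3(BJ)/def2-SVP to PBE0-D3(BJ)/def2-SVP//B3LYP-D3(BJ)/def2-SVP the barrier, counted from the separated molecules, moves by 0.1 kcal/mol: the two values count as about the same; both barriers are in electronic energy in the gas phase.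

Continuum models of solvent come last, each applied at the geometry's own level. Going from the gas phase to a conductor-like polarizable continuum model of acetonitrile at B3LYP-D3(BJ)/def2-SVP, in electronic energy, raises the barrier, counted from the separated molecules, by 2.1 kcal/mol, and going from the gas phase to the SMD (solvation model based on density) continuum model of acetonitrile at B3LYP-D3(BJ)/def2-SVP, in electronic energy, raises the barrier, counted from the separated molecules, by 1.1 kcal/mol. Going from the gas phase to a conductor-like polarizable continuum model of toluene at B3LYP-D3(BJ)/def2-SVP, in electronic energy, raises the barrier, counted from the separated molecules, by 1.2 kcal/mol, and going from the gas phase to the SMD (solvation model based on density) continuum model of toluene at B3LYP-D3(BJ)/def2-SVP, in electronic energy, moves the barrier, counted from the separated molecules, by 0.2 kcal/mol: the two values count as about the same.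

The ring closure leads on to the product. The path ends with a reaction energy of -62.8 kcal/mol at ωB97M-V/def2-TZVP//B3LYP-D3(BJ)/def2-SVP in the gas phase, in electronic energy, between the minima at the two ends of the path. The geometry's own level gives a reaction energy of -59.2 kcal/mol at B3LYP-D3(BJ)/def2-SVP in the gas phase, in electronic energy, between the minima at the two ends of the path. The two sides show a reaction energy of -70.3 kcal/mol at ωB97M-V/def2-TZVP//B3LYP-D3(BJ)/def2-SVP in the gas phase, in electronic energy, between the separate, relaxed molecules of the two sides. The blind forecast of -60.0 kcal/mol for the reaction energy in electronic energy between the separate, relaxed molecules of the two sides at ωB97M-V/def2-TZVP//B3LYP-D3(BJ)/def2-SVP in the gas phase came out 10.3 kcal/mol too high.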